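In `CC(C)(C)[C:7]1=[C:8](C(F)(F)F)[C:5](=[O:2])[C:10](=[O:1])[O:9]1>>CC(C)(C)[C:7]([C:8](C(F)(F)F)=[C:5]=[O:2])=[O:9].[C-:10]#[O+:1]`, the bonds that have to be broken are O9-C10 and C10-C5, and no bond between separate atoms has to be made. As drawn, from left to right, this step is a loss of carbon monoxide from a furan-2,3-dione to an alpha-oxoketene. The reactant is a five-membered ring of O9, C7, C8, C5 and C10, with a carbon-carbon double bond between C7 and C8. C7 bears the ring oxygen O9 and a tert-butyl group, and C8 bears a trifluoromethyl group. C5 is a ketone carbon between C8 and C10, double-bonded to O2. C10 is the neighbouring carbonyl carbon, double-bonded to O1 and single-bonded to O9, the ester end of the ring. Both broken bonds end at C10, which leaves the ring with O1 as a diatomic molecule, drawn with a formal negative charge on C10 and a formal positive charge on O1. C10-O1 rises to a triple bond. The open chain that remains runs from O9 through C7 and C8 to C5 and O2, and it carries no formal charge. O9-C7 rises to a double bond, which turns O9 from a ring oxygen bound to two carbons into a carbonyl oxygen on C7. C8-C7 drops to a single bond. C5-C8 rises to a double bond. C5 is now bound to two atoms alone, with a double bond to each of C8 and O2. All barriers rest on electronic energies from B3LYP-D3(BJ)/def2-SVP; a solvent model enters by single points alone, on the geometries optimised in the gas phase; each barrier stands above the reactant at its lowest located minimum. This step's barrier stands at 37.1 kcal/mol in a conductor-like polarizable continuum model of acetonitrile and at 38.5 kcal/mol in the SMD (solvation model based on density) continuum model of acetonitrile, and the shift is +1.4 kcal/mol. Across the 368 steps counted in this class, this change of model moves the barrier by +1.2 kcal/mol in the median; +0.9 kcal/mol to +1.5 kcal/mol covers eight of ten steps; this step belongs to those counted and lies within that span. As for a further step of this class, its barrier in the conductor-like model of acetonitrile plus 1.2 kcal/mol stands for the one in the SMD model of acetonitrile, the margin being 0.3 kcal/mol, the farthest that the span runs from its median; such a margin leaves each model's own error aside. Worked through for this step, 37.1 kcal/mol plus 1.2 kcal/mol equals 38.3 kcal/mol; the calculation in the SMD model of acetonitrile gives 38.5 kcal/mol, and that leaves 0.2 kcal/mol, inside the margin; without the 1.2 kcal/mol of the rule the gap is 1.4 kcal/mol.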